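`Fc1ccccc1[C:6]#[N+:1][O-:3].C[C:8](F)=[CH2:7]`

Five atoms make up the ring in which everything happens here: C6, N1 and O3 from one partner, C7 and C8 from the other. The first partner is `Fc1ccccc1[C:6]#[N+:1][O-:3]`, a chain of carbon, nitrogen and oxygen hanging off a benzene ring that carries a fluorine next to the point of attachment. As drawn, N1 bears a positive formal charge and O3 a negative one. The second partner is `C[C:8](F)=[CH2:7]`, an alkene in which C8 holds a methyl group and a fluorine, while C7 is a plain methylene end. The product is `C[C@@:8]1(F)[C:6](c2ccccc2F)=[N:1][O:3][CH2:7]1`, a five-membered ring containing one nitrogen and one oxygen side by side.

Reading the two sides against each other tells what has to happen. C6-C8 forms, which puts the carbon with the fluorine and the methyl group next to the carbon that carries the aryl ring. O3-C7 forms, which ties the oxygen to the methylene end. C6-N1 drops to a double bond, and C8-C7 drops to a single bond. C8 ends up with four different neighbours, so it becomes a stereocentre.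

That leaves the things the drawing cannot tell. Where on the way from partners to product does the top of the hill lie? How high is it? Do the bond changes come in one go or in separate episodes? How long are the two new bonds at given points on the way?

Some bookkeeping is needed for the numbers: what follows is electronic energy at B3LYP-D3(BJ)/def2-SVP in the gas phase wherever nothing else is named, with each barrier counted from the complex of the two partners; the charges are IAO charges and the bond orders are of Wiberg's kind, in the IAO basis.

On the position of the saddle point, the transition state comes at 35% of the stretch of the path in which the bonds change, and judged by how far the bond changes have come, the transition state is early. The height of the hill comes out as a 21.6 kcal/mol barrier in electronic energy above the complex of the two partners at B3LYP-D3(BJ)/def2-SVP in the gas phase. A single-point check on the same geometry gives a 24.2 kcal/mol barrier in electronic energy above the complex of the two partners at ωB97M-V/def2-TZVP//B3LYP-D3(BJ)/def2-SVP in the gas phase.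

As for the number of episodes, along the path the bonds change in one stage.

Now walk on past the top and look at the two gaps that are closing, one between the two carbons and one between the oxygen and the methylene carbon. In the calculation, at 51% of the stretch of the path in which the bonds change the electronic energy at B3LYP-D3(BJ)/def2-SVP in the gas phase is 18.2 kcal/mol above the complex of the two partners, with C6-C8 at 2.01 Å (bond order 0.53), O3-C7 at 2.10 Å (0.45).

What remains is to see how the same two contacts stand close to the product end, where the five-membered ring of the product is taking its drawn form, and where the energy has got to by then. There, at 96% of that stretch the energy is -19.2 kcal/mol, with C6-C8 at 1.61 Å (bond order 0.92), O3-C7 at 1.64 Å (0.85).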